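Here is the reaction as drawn for the hydrogen member: `[C-:7]#[O+:1].N#C[C:4](=O)[OH:2]>>N#C[C:4](=O)[C:7](=[O:1])[OH:2]`. Carbon monoxide supplies C7 and O1. The other partner has a carbonyl carbon, C4, that carries a cyano group, a doubly bonded oxygen and O2. In the hydrogen member that partner is `N#C[C:4](=O)[OH:2]`, with a hydrogen on O2. In the methyl member it is `C[O:2][C:4](=O)C#N`, with a methyl group on O2. The cyano group on C4 stays the same across the pair. Reading the drawing, C4-C7 forms, C7-O2 forms and C4-O2 breaks, and O2 ends up on C7. The group that differs sits directly on O2, an atom that loses one bond and makes another.

The forecaster pictured O2 bridging C4 and C7 at the transition state with oxonium-like positive character. It reasoned that a methyl group on that oxygen would stabilise such a bridge better than a hydrogen would. It also thought the methyl group would make O2 a slightly better internal nucleophile toward C7. The forecaster judged that any weak contact from the hydrogen on O2 to O1 would largely cancel against the complex. The forecaster concluded that the methyl member would have the lower barrier and guessed the size of the gap.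

Energies are given in electronic energy at ωB97M-V/def2-TZVP//B3LYP-D3(BJ)/def2-SVP in the gas phase, unless something else is named, and a barrier is counted from the complex of the two partners. The blind forecast that the methyl member would have the lower barrier holds: the barrier in electronic energy above the complex of the two partners at ωB97M-V/def2-TZVP//B3LYP-D3(BJ)/def2-SVP in the gas phase for the hydrogen member, 62.3 kcal/mol, is higher than that for the methyl member, 60.5 kcal/mol. As for the size of the difference, the blind forecast of 2.0 kcal/mol for the gap by which the methyl member would lie below the other, both barriers taken in electronic energy above the complex of the two partners at ωB97M-V/def2-TZVP//B3LYP-D3(BJ)/def2-SVP in the gas phase, came out 0.2 kcal/mol too large, which counts as a hit. Across the pair, the barrier in electronic energy above the complex of the two partners at ωB97M-V/def2-TZVP//B3LYP-D3(BJ)/def2-SVP in the gas phase of the methyl member lies 1.8 kcal/mol below that of the hydrogen member.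

Now to the transition states. The group that was changed sits on O2, and the two bonds to ask about are C7-O2 and C4-O2. In the optimised structures, C7-O2 at the transition state of the hydrogen member, 1.85 Å, is longer than C4-O2, 1.68 Å, and C7-O2 at the transition state of the methyl member, 1.86 Å, is longer than C4-O2, 1.66 Å.

The remaining bond is C4-C7, the new bond between the two partners. Bond orders are Wiberg bond orders in the IAO basis, at B3LYP-D3(BJ)/def2-SVP. At the transition state of the hydrogen member, C7-O2 is less advanced than C4-C7, and at the transition state of the hydrogen member, C4-C7 is further along than C4-O2. At the transition state of the methyl member, C7-O2 is less advanced than C4-C7, and at the transition state of the methyl member, C4-C7 is further along than C4-O2. Between the two bonds at O2, at the transition state of the methyl member, C4-O2 is further along than C7-O2. Setting the pair side by side, the two members are about the same in the C4-C7 distance, the C7-O2 distance, the C4-O2 distance, the mean share of their change in bond order that the three forming and breaking bonds have made and the synchronicity, all at the transition state.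

The step ends at `N#CC(=O)C(=O)O` for the hydrogen member and at `COC(=O)C(=O)C#N` for the methyl member. At the end of the path, the reaction energy in electronic energy between the minima at the two ends of the path at ωB97M-V/def2-TZVP//B3LYP-D3(BJ)/def2-SVP in the gas phase for the methyl member, 11.0 kcal/mol, is higher than that for the hydrogen member, 5.2 kcal/mol.

The geometry's own functional can be read as well. The hydrogen member has a 57.0 kcal/mol barrier in electronic energy above the complex of the two partners at B3LYP-D3(BJ)/def2-SVP in the gas phase for the hydrogen member. The methyl member has a 54.0 kcal/mol barrier in electronic energy above the complex of the two partners at B3LYP-D3(BJ)/def2-SVP in the gas phase for the methyl member.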